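Let us start with what is drawn on the board. The diene is `C=C/C=C/[N+](=O)[O-]`, with labels `O=[N+]([O-])/[CH:2]=[CH:6]/[CH:3]=[CH2:9]`: the nitro group sits on C2, and C9 at the other end is a plain methylene carbon. The partner is `CO/C=C/C#N`, with labels `CO/[CH:7]=[CH:8]/C#N`: C7 carries the methoxy group and C8 the cyano group. The new bonds C9-C8 and C2-C7 close a cyclohexene. In that ring, `CO[C@H:7]1[C@H:8](C#N)[CH2:9][CH:3]=[CH:6][C@@H:2]1[N+](=O)[O-]`, the nitro, methoxy and cyano groups stand on three neighbouring carbons, C2, C7 and C8. The reacting atoms form a ring of six at the transition state, and its shape is endo.

What would one say with the structures alone? The forecaster reasoned that the nitro group drains the diene and that the methoxy group pushes density toward C8. It reasoned that this polarisation should bring the barrier under that of a bare pair, and that the push-pull stabilisation given up by the alkene should raise it again somewhat. For the reaction energy the forecaster argued that two pi bonds traded for two sigma bonds should pay well. It expected the lost conjugation on both partners to take some of that back, and it thought that three groups packed side by side would cost a bit as well.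

Now we need a convention: barriers are counted from the separated molecules; unless something else is named they are given in electronic energy, in the gas phase, at ωB97M-V/def2-TZVP//B3LYP-D3(BJ)/def2-SVP. With that fixed, the saddle point stands at a 22.5 kcal/mol barrier in electronic energy above the separated molecules at ωB97M-V/def2-TZVP//B3LYP-D3(BJ)/def2-SVP in the gas phase. On the height of the climb, the blind forecast of 19.0 kcal/mol for the barrier in electronic energy above the separated molecules at ωB97M-V/def2-TZVP//B3LYP-D3(BJ)/def2-SVP in the gas phase lies 3.5 kcal/mol under the calculated value. The blind forecast of -33.0 kcal/mol for the reaction energy in electronic energy between the separate, relaxed molecules of the two sides at ωB97M-V/def2-TZVP//B3LYP-D3(BJ)/def2-SVP in the gas phase lies 7.8 kcal/mol over the calculated value.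

That one saddle point carries several numbers, and we walk through the kinds of energy in turn. Zero-point energy is the vibrational energy that a molecule keeps even in its ground vibrational state. Including it, we write a 23.7 kcal/mol barrier in electronic energy with zero-point energy above the separated molecules at ωB97M-V/def2-TZVP//B3LYP-D3(BJ)/def2-SVP in the gas phase. The thermal step comes next: going from electronic energy to enthalpy at B3LYP-D3(BJ)/def2-SVP in the gas phase moves the barrier, counted from the separated molecules, by 0.5 kcal/mol, which counts as about the same. For the harmonic free energy, going from electronic energy to free energy (harmonic, 1 atm) at B3LYP-D3(BJ)/def2-SVP in the gas phase raises the barrier, counted from the separated molecules, by 14.2 kcal/mol. With the low modes treated after Grimme we have a 37.5 kcal/mol barrier in free energy (low modes after Grimme, 1 atm) above the separated molecules at ωB97M-V/def2-TZVP//B3LYP-D3(BJ)/def2-SVP in the gas phase. Changing the standard state as well leaves us with a 35.6 kcal/mol barrier in free energy (low modes after Grimme, 1 M) above the separated molecules at ωB97M-V/def2-TZVP//B3LYP-D3(BJ)/def2-SVP in the gas phase.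

Finally we keep the geometries and change the level: with the saddle point and the minima on both sides kept as optimised at B3LYP-D3(BJ)/def2-SVP, the barrier in electronic energy above the separated molecules in the gas phase comes to 15.1 kcal/mol at B3LYP-D3(BJ)/def2-SVP, 19.4 kcal/mol at M06-2X/6-311+G(d,p), 19.0 kcal/mol at ωB97X-D/def2-SVP and 22.5 kcal/mol at ωB97M-V/def2-TZVP.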